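Which bonds have to be made and broken in `FC(F)(F)[C:7](/[CH:8]=[CH:4]/CCC[CH:6]=[CH2:2])=[CH2:3]>>FC(F)(F)[C:7]1=[CH:8][C@H:4]2CCC[C@H:6]2[CH2:2][CH2:3]1`? Two bonds form: C4-C6 and C3-C2. I count none that breaks outright. C4-C8 drops to a single bond. C7-C3 drops to a single bond. C6-C2 drops to a single bond. C8-C7 rises to a double bond.

Now the rings. C3-C2 closes a six-membered ring through C7, C8, C4 and C6. Three methylene groups already link C4 and C6, so C4-C6 closes a five-membered ring. The trifluoromethyl group stays on C7.

The step drawn here, read from left to right, is an intramolecular Diels-Alder reaction.

I fix the structures next. The saddle point and the minima on both sides come from an optimisation at B3LYP-D3(BJ)/def2-SVP. At the saddle point the ring fusion is cis. Every other level in my list is a single point on those structures.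

I have three questions. How high is the barrier? What is the reaction energy? How far does each number differ from level to level?

What follows is electronic energy at B3LYP-D3(BJ)/def2-SVP in the gas phase, with each barrier counted from the reactant at its lowest located minimum, wherever nothing else is named.

I begin at the level of the geometry. The step has to pass a 19.1 kcal/mol barrier in electronic energy above the reactant at its lowest located minimum at B3LYP-D3(BJ)/def2-SVP in the gas phase. The calculation gives a -38.6 kcal/mol reaction energy in electronic energy between the reactant and the product, each at its lowest located minimum at B3LYP-D3(BJ)/def2-SVP in the gas phase.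

I take the single points one at a time, starting with B3LYP/def2-SVP. Here the step shows a 25.2 kcal/mol barrier in electronic energy above the reactant at its lowest located minimum at B3LYP/def2-SVP//B3LYP-D3(BJ)/def2-SVP in the gas phase. Beside it stands a -34.4 kcal/mol reaction energy in electronic energy between the reactant and the product, each at its lowest located minimum at B3LYP/def2-SVP//B3LYP-D3(BJ)/def2-SVP in the gas phase. What is the shift? In electronic energy in the gas phase, the change from B3LYP-D3(BJ)/def2-SVP to B3LYP/def2-SVP//B3LYP-D3(BJ)/def2-SVP raises the barrier, counted from the reactant at its lowest located minimum, by 6.1 kcal/mol.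

I turn to another basis set with B3LYP/6-31G(d). The step now shows a 25.0 kcal/mol barrier in electronic energy above the reactant at its lowest located minimum at B3LYP/6-31G(d)//B3LYP-D3(BJ)/def2-SVP in the gas phase. With it comes a -34.4 kcal/mol reaction energy in electronic energy between the reactant and the product, each at its lowest located minimum at B3LYP/6-31G(d)//B3LYP-D3(BJ)/def2-SVP in the gas phase. And the shift for this one? In electronic energy in the gas phase, the change from B3LYP-D3(BJ)/def2-SVP to B3LYP/6-31G(d)//B3LYP-D3(BJ)/def2-SVP raises the barrier, counted from the reactant at its lowest located minimum, by 5.9 kcal/mol.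

Now another functional, M06-2X/6-311+G(d,p). I note a 22.9 kcal/mol barrier in electronic energy above the reactant at its lowest located minimum at M06-2X/6-311+G(d,p)//B3LYP-D3(BJ)/def2-SVP in the gas phase. For the whole step I note a -39.9 kcal/mol reaction energy in electronic energy between the reactant and the product, each at its lowest located minimum at M06-2X/6-311+G(d,p)//B3LYP-D3(BJ)/def2-SVP in the gas phase. How far is that barrier from my starting level? In electronic energy in the gas phase, the change from B3LYP-D3(BJ)/def2-SVP to M06-2X/6-311+G(d,p)//B3LYP-D3(BJ)/def2-SVP raises the barrier, counted from the reactant at its lowest located minimum, by 3.8 kcal/mol.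

One level remains, ωB97X-D/6-311+G(d,p). I write down a 24.3 kcal/mol barrier in electronic energy above the reactant at its lowest located minimum at ωB97X-D/6-311+G(d,p)//B3LYP-D3(BJ)/def2-SVP in the gas phase. Next to it I write a -42.6 kcal/mol reaction energy in electronic energy between the reactant and the product, each at its lowest located minimum at ωB97X-D/6-311+G(d,p)//B3LYP-D3(BJ)/def2-SVP in the gas phase. I close with the shift. In electronic energy in the gas phase, the change from B3LYP-D3(BJ)/def2-SVP to ωB97X-D/6-311+G(d,p)//B3LYP-D3(BJ)/def2-SVP raises the barrier, counted from the reactant at its lowest located minimum, by 5.2 kcal/mol.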